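`O=[N+]([O-])c1ccc(-c2ccc[c:2]([N:9]=[N+:5]=[N-:4])[n:1]2)cc1`

I start with what is drawn. The ring is a pyridine, and its nitrogen is N1. The neighbouring carbon C2 carries the azide group, bound through N9, with N5 in the middle and N4 at the free end. The other ring carbon beside N1 carries a para-nitrophenyl group. I write the step out: `O=[N+]([O-])c1ccc(-c2ccc[c:2]([N:9]=[N+:5]=[N-:4])[n:1]2)cc1>>O=[N+]([O-])c1ccc(-c2ccc[c:2]3[n:9][n:5][n:4][n:1]23)cc1`.

The step drawn here, read from left to right, is an azide-tetrazole ring closure.

N4 has to reach N1. N1-N4 is the new bond, and it closes a ring through C2, N9 and N5. The drawn product has a five-membered ring fused to the six-membered one.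

What would the forecaster make of this? The forecaster reasoned that the azide must bend and that N1 must give up part of its lone pair. The forecaster judged the closure geometrically easy. The forecaster argued that the nitrophenyl group should pull electron density from N1 and make it a poorer nucleophile toward N4. That pull should raise the barrier slightly. The forecaster expected the stabilization of the new ring to outweigh what the azide gives up. The pull should erode that gain without cancelling it. It expected the product to lie below the reactant.

Now I need a height for the climb. Barriers are counted from the reactant at its lowest located minimum; unless something else is named they are given in electronic energy, in the gas phase, at ωB97M-V/def2-TZVP//B3LYP-D3(BJ)/def2-SVP. The calculation gives a barrier of 20.3 kcal/mol in electronic energy above the reactant at its lowest located minimum at ωB97M-V/def2-TZVP//B3LYP-D3(BJ)/def2-SVP in the gas phase. The blind forecast of 22.0 kcal/mol for the barrier in electronic energy above the reactant at its lowest located minimum at ωB97M-V/def2-TZVP//B3LYP-D3(BJ)/def2-SVP in the gas phase was 1.7 kcal/mol too high, which counts as a hit.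

I take that as my base and move through the kinds of energy. Zero-point energy is the vibrational energy that a molecule keeps even in its lowest state. With that term I get a barrier of 19.8 kcal/mol in electronic energy with zero-point energy above the reactant at its lowest located minimum at ωB97M-V/def2-TZVP//B3LYP-D3(BJ)/def2-SVP in the gas phase. Next comes enthalpy, where I find a barrier of 19.2 kcal/mol in enthalpy above the reactant at its lowest located minimum at ωB97M-V/def2-TZVP//B3LYP-D3(BJ)/def2-SVP in the gas phase. Free energy is my next stop, and there the step has a barrier of 21.2 kcal/mol in free energy (harmonic, 1 atm) above the reactant at its lowest located minimum at ωB97M-V/def2-TZVP//B3LYP-D3(BJ)/def2-SVP in the gas phase. I change the treatment of the low modes and reach a barrier of 20.7 kcal/mol in free energy (low modes after Grimme, 1 atm) above the reactant at its lowest located minimum at ωB97M-V/def2-TZVP//B3LYP-D3(BJ)/def2-SVP in the gas phase. I change the standard state and read a barrier of 21.2 kcal/mol in free energy (harmonic, 1 M) above the reactant at its lowest located minimum at ωB97M-V/def2-TZVP//B3LYP-D3(BJ)/def2-SVP in the gas phase. The low-mode variant there comes to a barrier of 20.7 kcal/mol in free energy (low modes after Grimme, 1 M) above the reactant at its lowest located minimum at ωB97M-V/def2-TZVP//B3LYP-D3(BJ)/def2-SVP in the gas phase.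

Now the starting point of the count. The reactant end of the path can serve as a zero too. That count yields a barrier of 20.3 kcal/mol in electronic energy above the minimum at the reactant end of the path at ωB97M-V/def2-TZVP//B3LYP-D3(BJ)/def2-SVP in the gas phase.

Where does the step lead? I start with a reaction energy in electronic energy between the minima at the two ends of the path at B3LYP-D3(BJ)/def2-SVP in the gas phase that comes to 4.3 kcal/mol. I then find a reaction energy in electronic energy between the minima at the two ends of the path at ωB97M-V/def2-TZVP//B3LYP-D3(BJ)/def2-SVP in the gas phase that comes to -1.7 kcal/mol. I also have a reaction energy in electronic energy between the separate, relaxed molecules of the two sides at ωB97M-V/def2-TZVP//B3LYP-D3(BJ)/def2-SVP in the gas phase that comes to -1.7 kcal/mol. On where the step lands, the blind forecast of -4.0 kcal/mol for the reaction energy in electronic energy between the separate, relaxed molecules of the two sides at ωB97M-V/def2-TZVP//B3LYP-D3(BJ)/def2-SVP in the gas phase was 2.3 kcal/mol too low.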